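Notes to self on this one. Both paths start from the same pair of molecules, `[CH:4]#[N+:2][CH2-:3]` and `O=[N+]([O-])c1ccc([C:7]#[CH:8])cc1`. The first molecule has C4, which carries a hydrogen, triple-bonded to the positive N2, and N2 also carries C3, the negative methylene end. The second has its triple bond between C7 and C8: C7 carries the benzene ring with the nitro group para to it, and C8 carries a hydrogen. Two bonds form on each path, and each product has a five-membered ring containing one nitrogen. Both products also keep the same drawn pattern inside that ring: N2 is double-bonded to C4 and single-bonded to C3, and C7 is double-bonded to C8.

So the fork comes down to which end of the first molecule goes to which alkyne carbon. Path 1 is `[CH:4]#[N+:2][CH2-:3].O=[N+]([O-])c1ccc([C:7]#[CH:8])cc1>>O=[N+]([O-])c1ccc([C:7]2=[CH:8][CH:4]=[N:2][CH2:3]2)cc1`. Here C4-C8 forms and C3-C7 forms, putting the methylene carbon on the carbon that holds the benzene ring. Path 2 is `[CH:4]#[N+:2][CH2-:3].O=[N+]([O-])c1ccc([C:7]#[CH:8])cc1>>O=[N+]([O-])c1ccc([C:7]2=[CH:8][CH2:3][N:2]=[CH:4]2)cc1`. Here C4-C7 forms and C3-C8 forms, putting the methylene carbon on the carbon that held the hydrogen.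

Questions to keep in front of me: how far has each new bond come at its transition state? What charges do the joining carbons carry there? How high is each barrier above the shared starting point? Can the calculation tell the two paths apart at all?

Definitions for what comes next: the charges are IAO charges and the bond orders are of Wiberg's kind, in the IAO basis, at B3LYP-D3(BJ)/def2-SVP. Path 1 goes first. C4-C8 stands at 23% of its change in bond order at the transition state of path 1, and C3-C7 stands at 13% of its change in bond order. The calculation puts charges on the joining carbons as well, with C4 with a charge of -0.09 e and C8 with a charge of -0.19 e at the ends of C4-C8. The alkyne end of C3-C7 is C7 with a charge of -0.08 e.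

Now path 2, same questions. C4-C7 stands at 15% of its change in bond order at the transition state of path 2, and C3-C8 stands at 24% of its change in bond order. The ends of C4-C7 are C4 with a charge of -0.11 e and C7 with a charge of -0.04 e. The alkyne end of C3-C8 is C8 with a charge of -0.23 e.

Where do these two saddle points stand along their paths? In the calculation, the transition state is early in both paths.

Next come the heights, and a note on the convention: what follows is electronic energy at ωB97M-V/def2-TZVP on geometries from B3LYP-D3(BJ)/def2-SVP in the gas phase, with each barrier counted from the separated molecules, wherever nothing else is named. Setting the two paths side by side, the barrier in electronic energy above the separated molecules at ωB97M-V/def2-TZVP//B3LYP-D3(BJ)/def2-SVP in the gas phase on path 1, 7.3 kcal/mol, and that on path 2, 7.6 kcal/mol, are about the same. As a gap, the barrier in electronic energy above the separated molecules at ωB97M-V/def2-TZVP//B3LYP-D3(BJ)/def2-SVP in the gas phase of path 2 and that of path 1 lie 0.3 kcal/mol apart, which counts as about the same. Can a verdict be drawn from that? For the record, path 1 and path 2 lie too close to name a winner.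

What about the far end of each path, the two ring products? Here the reaction energy in electronic energy between the separate, relaxed molecules of the two sides at ωB97M-V/def2-TZVP//B3LYP-D3(BJ)/def2-SVP in the gas phase on path 1, -96.1 kcal/mol, and that on path 2, -95.3 kcal/mol, are about the same.

Back to the transition states, and to the methylene end. What charge does it carry on each path? Computed side by side, the charge on C3 at the transition state of path 1, -0.22 e, and that at the transition state of path 2, -0.22 e, are about the same.

One last look at the two barriers, this time at the level that built the geometries: the barrier in electronic energy above the separated molecules at B3LYP-D3(BJ)/def2-SVP in the gas phase on path 1, 3.3 kcal/mol, is lower than that on path 2, 4.7 kcal/mol.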